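`C[C:2]([CH3:6])=[CH:4]/[C:5](C)=[N:1]/c1ccco1`

A: On the left, C2 is double-bonded to C4 and carries a methyl group and a second methyl carbon, C6, which bears H6. C4 carries one hydrogen. C5 carries a methyl group and is double-bonded to N1, and N1 carries the furan ring through the ring carbon next to the oxygen. The step as drawn is `C[C:2]([CH3:6])=[CH:4]/[C:5](C)=[N:1]/c1ccco1>>C[C:2](=[CH2:6])/[CH:4]=[C:5](/C)[NH:1]c1ccco1`.

B: Which bonds have to change?

A: H6-N1 forms and H6-C6 breaks. C6-C2 rises to a double bond, C4-C5 rises to a double bond, C2-C4 drops to a single bond and C5-N1 drops to a single bond.

The step drawn here, read from left to right, is a [1,5] sigmatropic shift of hydrogen from a methyl group, cis to the imine carbon and facing the lone pair of nitrogen, to the nitrogen of a 1-azadiene, giving a dienamine.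

B: What would one expect from the structures alone?

A: The forecaster reasoned that the hydrogen would move through a single cyclic transition state with no intermediate. It expected a path in one stage. The forecaster judged that the hydrogen would sit roughly midway between carbon and nitrogen at the saddle point. It concluded that the two bonds would change together.

B: And the position of the transition state?

A: The forecaster assumed that nearly balanced ends would put it in the middle of the path.

B: The barrier?

A: The forecaster argued that the hydrogen would have to bridge two atoms across a chain not strongly bent toward it. The forecaster thought that the nitrogen would lower the cost somewhat relative to the all-carbon case. It expected only mild help from the methyl and aryl groups.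

B: On what footing does the calculation stand?

A: From here on, the level is B3LYP-D3(BJ)/def2-SVP in the gas phase, the energies are given in electronic energy and a barrier is counted from the minimum at the reactant end of the path, unless something else is named. Charges are IAO charges and bond orders are Wiberg bond orders in the IAO basis.

B: Where does H6 stand between C6 and N1 near the start of the stretch?

A: Looking at H6, at 6% of the stretch of the path in which the bonds change, the electronic energy at B3LYP-D3(BJ)/def2-SVP in the gas phase is 10.8 kcal/mol above the minimum at the reactant end of the path, with H6-N1 at 1.88 Å (bond order 0.06), H6-C6 at 1.10 Å (0.88).

B: How many stages does the path have?

A: The blind forecast that the path would run in one stage holds: the path has a single stage.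

B: Where does the transition state lie?

A: The transition state is reached at 43% of the stretch of the path in which the bonds change. The blind forecast that the transition state would be central holds: judged by how far the bond changes have come at the transition state, 53% on average (under 40% early, over 60% late), the transition state is central; the per cent of the stretch says where it lies on the way, which is another measure.

B: How high is the saddle point?

A: The calculation gives a barrier of 28.7 kcal/mol above the minimum at the reactant end of the path, in electronic energy at ωB97M-V/def2-TZVP//B3LYP-D3(BJ)/def2-SVP in the gas phase. For the path itself, the climb comes out as a barrier of 27.2 kcal/mol above the minimum at the reactant end of the path, in electronic energy at B3LYP-D3(BJ)/def2-SVP in the gas phase. The blind forecast of 32.0 kcal/mol for the barrier in electronic energy above the minimum at the reactant end of the path at B3LYP-D3(BJ)/def2-SVP in the gas phase proved 4.8 kcal/mol too high.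

B: And the sequence of H6-C6 and H6-N1?

A: The blind forecast that the two bonds would change together along the path is left without a verdict here.

B: What of H6 beyond the saddle point, on the way to N1?

A: On H6-N1 and H6-C6, at 99% of the stretch of the path in which the bonds change, the electronic energy at B3LYP-D3(BJ)/def2-SVP in the gas phase is 13.8 kcal/mol above the minimum at the reactant end of the path, with H6-N1 at 1.02 Å (bond order 0.81), H6-C6 at 1.92 Å (0.06). The point at 99% of that stretch is not the path's end: its energy stands 6.5 kcal/mol above the minimum at the product end of the path. The step has a 7.3 kcal/mol reaction energy between the minima at the two ends of the path, in electronic energy at B3LYP-D3(BJ)/def2-SVP in the gas phase. At this level, the step is more uphill than the forecaster's guess of nearly balanced ends implied.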